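`[CH2:3]=[S+:1][O-:8].C[C:6](C)=[CH:5]C=O>>C[C:6]1(C)[O:8][S:1][CH2:3][C@@H:5]1C=O`

`[CH2:3]=[S+:1][O-:8].C[C:6](C)=[CH:5]C(=O)C(F)(F)F>>C[C:6]1(C)[O:8][S:1][CH2:3][C@H:5]1C(=O)C(F)(F)F`

The pair shown is made of two reactions of a single class: each time, from left to right as drawn, a 1,3-dipolar cycloaddition of a sulfine (a thiocarbonyl oxide) to an alkene.

The formyl member and the trifluoroacetyl member share the sulfine on the left-hand side: C3 is doubly bonded to S1, and S1, with a positive formal charge, bears O8, with a negative one. Beside the sulfine stands an alkene with the double bond C5-C6, two methyl groups on C6 and a carbonyl-bearing group on C5. The right-hand side of each reaction is one molecule, with a five-membered ring made up of C3, S1, O8, C6 and C5. Two bonds are new in it, C3-C5 and O8-C6. C3-S1 drops to a single bond, C5-C6 drops to a single bond, and the formal charges are gone. The changed group is the one on C5: a formyl group in the formyl member, a trifluoroacetyl group in the trifluoroacetyl member. The two groups differ at the carbonyl carbon, which bears a hydrogen in the formyl member and a trifluoromethyl group in the trifluoroacetyl member. On the left-hand side the group sits on C5 as an atom of the alkene double bond; on the right-hand side it sits on C5 as a ring carbon bonded to C3 and C6. On each side, then, it stands directly on an atom whose bonds change.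

Both reaction energies are defined alike: the difference between the separate, relaxed molecules of the two sides, with the left-hand side subtracted; the same structures, those optimised at B3LYP-D3(BJ)/def2-SVP, are used at both levels; neither the kind of energy nor the medium changes: each number is an electronic reaction energy in the gas phase; which member has the lower, that is the more negative, reaction energy is said only for differences above 1.0 kcal/mol.

Taken at B3LYP-D3(BJ)/def2-SVP, the reaction energy is -42.2 kcal/mol in the formyl member's case and -41.5 kcal/mol in the trifluoroacetyl member's: too close to call, the difference being 0.7 kcal/mol.

The reaction energies at ωB97M-V/def2-TZVP are -35.5 kcal/mol (the formyl member) and -34.0 kcal/mol (the trifluoroacetyl member); the formyl member's reaction energy is the lower of the two, by 1.5 kcal/mol.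

The trifluoroacetyl member's reaction energy less the formyl member's equals the energy of an exchange on paper, in which the trifluoroacetyl member's reaction runs forwards and the formyl member's backwards.

Between B3LYP-D3(BJ)/def2-SVP and ωB97M-V/def2-TZVP the shifts in reaction energy are +6.7 kcal/mol for the formyl member, +7.5 kcal/mol for the trifluoroacetyl member; with its sign, the difference is +0.7 kcal/mol before and +1.5 kcal/mol after the change, 0.8 kcal/mol apart.

For this class the count runs over 495 pairs, which draw on 378 reactions: the median sizes are 8.2 kcal/mol for the shift of a reaction energy and 0.8 kcal/mol for the change of a difference; in eight pairs out of ten the change stays at 1.7 kcal/mol or less; 384 pairs can be ranked at B3LYP-D3(BJ)/def2-SVP, and at ωB97M-V/def2-TZVP the ranking is unchanged in 328, reversed in 3 and lost, as too close, in 53; this pair was itself counted for the class.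

Looking ahead to the next pair of this class, the difference at B3LYP-D3(BJ)/def2-SVP serves as the estimate at ωB97M-V/def2-TZVP, to within 1.7 kcal/mol eight times out of ten; of the 384 ranked pairs the ranking survives in 328; single reaction energies are shifted at least twice as much, 8.2 kcal/mol against 0.8 kcal/mol in the median; the 1.7 kcal/mol reflects how the differences scatter, not how accurate either level is.

This pair: a change of 0.8 kcal/mol in the difference, within the 1.7 kcal/mol that covers eight pairs in ten; and a ranking is possible at ωB97M-V/def2-TZVP (the formyl member lower) but not at B3LYP-D3(BJ)/def2-SVP.

How often such an estimate holds was counted on some computed cases of the class; for further cases it may hold less often.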